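`C[CH:8]=[C:9]=O.BrC=[C:5]=[O:3]`

Which bonds among C8, C9, C5 and O3 have to be made, and which have to drop to single bonds, in `C[CH:8]=[C:9]=O.BrC=[C:5]=[O:3]>>C[C@H:8]1[C:9](=O)[O:3]/[C:5]1=C/Br`? The step drawn here, read from left to right, is a [2+2] cycloaddition of two ketenes to a 4-alkylidene beta-lactone (the diketene type). C8-C5 and C9-O3 are the two new bonds, and C8-C9 and C5-O3 each drop to a single bond. One reactant, `C[CH:8]=[C:9]=O`, is methylketene. Its chain runs from the methyl group through C8 to C9 and on to an oxygen atom, with C8-C9 as a double bond and a carbon-oxygen double bond beyond it. C8 bears the methyl group and one hydrogen, and C9 bears no hydrogen. The other reactant, `[O:3]=[C:5]=CBr`, is bromoketene. Its middle carbon C5 bears no hydrogen and has two double bonds, one to O3 and one to the carbon that carries the bromine and a hydrogen. The new bonds pair the atoms crosswise: C8, the methyl-bearing end carbon of one ketene, bonds to C5, the middle carbon of the other, and C9, the middle carbon of the methyl-bearing ketene, bonds to O3, the oxygen of the bromine-bearing one. The carbon bearing the bromine gains no new bond, and neither does the oxygen atom on C9. The product, `C[C@H:8]1[C:9](=O)[O:3]/[C:5]1=C/Br`, holds a new four-membered ring of C8, C9, O3 and C5. In it C9 bears a carbonyl oxygen outside the ring, C5 bears an exocyclic double bond to the bromine-bearing carbon, and C8 is a stereocentre with its methyl group and hydrogen. Barriers from the separated molecules, in electronic energy, in the gas phase, on geometries optimised at B3LYP-D3(BJ)/def2-SVP. At M06-2X/def2-TZVP this step's barrier is 16.5 kcal/mol, at ωB97M-V/def2-TZVP 16.0 kcal/mol: a move by -0.5 kcal/mol. Its class, 266 steps computed alike, has a median of -0.9 kcal/mol for that change, with eight of ten from -1.8 kcal/mol to -0.3 kcal/mol: this step lies inside that span. For a next step of this class computed alike: add the class's median to the barrier at M06-2X/def2-TZVP and allow for 0.9 kcal/mol: so near the sum came to the barrier at ωB97M-V/def2-TZVP in eight of ten or more of these steps. For this step too the sum came within the allowance: 15.6 kcal/mol, 0.4 kcal/mol from its barrier at ωB97M-V/def2-TZVP.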